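`C[c:2]1[n:4][n:8][n:5](-c2ccccc2[N+](=O)[O-])[n:9]1`

What becomes of the bonds C2-N4, N5-N8, C2-N9 and N8-N4 in `C[c:2]1[n:4][n:8][n:5](-c2ccccc2[N+](=O)[O-])[n:9]1>>C[C:2]#[N+:9][N-:5]c1ccccc1[N+](=O)[O-].[N:4]#[N:8]`?

The step drawn here, read from left to right, is a loss of dinitrogen from a 2,5-disubstituted tetrazole to a nitrile imine.

Start with the two bonds that have to break: C2-N4, which joins carbon to nitrogen, and N5-N8, which joins two nitrogens. No bond has to form between atoms that stood apart in the reactant: C2-N9 and N8-N4 are ring bonds already, and each is drawn as a triple bond on the right-hand side.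

Now place these atoms in the reactant, `C[c:2]1[n:4][n:8][n:5](-c2ccccc2[N+](=O)[O-])[n:9]1`. It is a tetrazole, a five-membered ring of one carbon and four nitrogens. Going round the ring, the atoms run C2, N4, N8, N5, N9 and back to C2. C2 carries a methyl group. N5 carries a benzene ring, and the ring position next to the point of attachment holds a nitro group. N4, N8 and N9 carry no substituent. The reactant is neutral overall, and the formal charges as drawn stand on the nitro group alone.

Breaking C2-N4 and N5-N8 cuts the tetrazole ring in two places and parts it into two fragments. N4 and N8, neighbours in the ring, leave as dinitrogen, `N#N`, each nitrogen bearing nothing but the other. The second fragment is the open chain `C[C:2]#[N+:9][N-:5]c1ccccc1[N+](=O)[O-]`. In it C2 bears the methyl group and a triple bond to N9, N9 bears a formal positive charge, and N5 bears a formal negative charge along with the benzene ring.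

Barriers from the reactant at its lowest located minimum, in electronic energy, in the gas phase, on geometries optimised at B3LYP-D3(BJ)/def2-SVP.

34.0 kcal/mol at B3LYP/def2-SVP, 33.7 kcal/mol at B3LYP-D3(BJ)/def2-SVP: this step's barrier moves by -0.3 kcal/mol between the two.

Its class, 171 steps computed alike, has a median of -0.1 kcal/mol for that change, with eight of ten from -0.6 kcal/mol to +0.2 kcal/mol: this step lies inside that span.

Between B3LYP/def2-SVP and B3LYP-D3(BJ)/def2-SVP the class's median move is small, -0.1 kcal/mol: on a next step of this class computed alike it is the allowance that counts: 0.5 kcal/mol around the barrier at B3LYP/def2-SVP with the median added, as in eight of ten or more of these steps.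

This step's own sum, 33.9 kcal/mol, misses its barrier at B3LYP-D3(BJ)/def2-SVP by 0.2 kcal/mol: within the allowance; taken as it is, the barrier at B3LYP/def2-SVP misses that at B3LYP-D3(BJ)/def2-SVP by 0.3 kcal/mol; this step is one of the 171 steps counted.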